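Start with what is drawn around the four carbons that react. In `C/[CH:9]=[CH:4]\N` the double bond joins C9 and C4. C9 carries a methyl group and one hydrogen, C4 carries an amino group and one hydrogen, and the methyl and amino groups are drawn on the same side of that double bond. In `C#[C:2][C:8](C)=O` C2 is the inner carbon of a terminal alkyne. It is bonded directly to C8, the carbon of a ketone, which carries the oxygen and a methyl group. The reaction as drawn is `C/[CH:9]=[CH:4]\N.C#[C:2][C:8](C)=O>>C#[C:2][C@@H:9](C)[C@@H:4](N)[C:8](C)=O`. A class means here the same pattern of bonds that form, break or change their order, between the same elements; its members are steps of two public data sets, computed anew.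

Two bonds form and one breaks in this step, and the alkene carbons end up between the alkyne carbon and the ketone carbon. C8-C4 forms and C2-C9 forms. C8-C2 breaks, and C4-C9 drops to a single bond. At the saddle point, C2, C8, C4 and C9 form a ring of four atoms. The two starting molecules are open chains, and so is the product `C#[C:2][C@@H:9](C)[C@@H:4](N)[C:8](C)=O`. In it, C9 bears the ethynyl group, its methyl group and its hydrogen, while C4 bears the acetyl group, the amino group and its hydrogen. Both carbons are drawn as stereocentres. The triple bond, the carbon-oxygen double bond and the amino group come through as drawn, and no hydrogen changes its place.

Counted from the separated molecules: electronic energies, gas phase, geometries from B3LYP-D3(BJ)/def2-SVP throughout. 67.4 kcal/mol at B3LYP/def2-SVP, 60.0 kcal/mol at B3LYP-D3(BJ)/def2-SVP: this step's barrier moves by -7.4 kcal/mol between the two. The 189 steps of its class computed alike show -7.1 kcal/mol in the median for that change, eight of ten between -8.6 kcal/mol and -5.6 kcal/mol: this step lies inside that span. What to allow for on a next step of this class computed alike: 1.5 kcal/mol around the barrier at B3LYP/def2-SVP with the class's median added, as in eight of ten or more of these steps. For this step the sum is 60.3 kcal/mol and the barrier at B3LYP-D3(BJ)/def2-SVP 60.0 kcal/mol: 0.3 kcal/mol apart, within the allowance; with nothing added the two barriers lie 7.4 kcal/mol apart; this step is one of the 189 steps counted.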